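`C/[N:7]=[N+:3](\C)[N-:8]c1ccccc1.CO[C:9]#[CH:2]`

Start with the bonds: N7-C9 and N8-C2 are the two that have to be made in `C/[N:7]=[N+:3](\C)[N-:8]c1ccccc1.CO[C:9]#[CH:2]>>CO[C:9]1=[CH:2][N:8](c2ccccc2)[N:3](C)[N:7]1C`, and none is drawn as breaking.

As drawn, from left to right, this step is a 1,3-dipolar cycloaddition of an azimine to an alkyne.

What are you looking at on the left? The first molecule is the azimine, a chain of three nitrogens: N7, N3 and N8. N7 carries a methyl group and is double-bonded to N3. N3 carries a second methyl group and the formal positive charge. N8 carries a phenyl group and the formal negative charge.

And the second molecule? It is a terminal alkyne with a triple bond between C9 and C2. C9 bears a methoxy group through its oxygen, and C2 bears a hydrogen.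

Which end meets which? The methyl-bearing end, N7, bonds to the methoxy-bearing C9, and the phenyl-bearing end, N8, bonds to the hydrogen-bearing C2.

What happens to the multiple bonds? N7-N3 drops to a single bond, and C9-C2 drops to a double bond.

What do you have on the right? You have a neutral ring of five atoms, drawn as C9, C2, N8, N3 and N7 in that order, with no formal charges left. Each of the three ring nitrogens now has three single bonds.

Barriers are told in electronic energy, at B3LYP-D3(BJ)/def2-SVP; the structures are the gas-phase ones throughout, and a solvent model is laid on them in single-point calculations; a barrier is counted from the separated molecules.

In the gas phase this step's barrier is 12.8 kcal/mol; in a conductor-like polarizable continuum model of acetonitrile it is 16.3 kcal/mol: a change of +3.5 kcal/mol.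

Looking at all 406 counted steps of this class, the barrier shifts by a median of +3.6 kcal/mol, in eight of ten steps by +1.4 kcal/mol to +5.9 kcal/mol; this step is one of the counted; it lies within that span.

With a further step of the class in view, its barrier in the gas phase plus 3.6 kcal/mol stands for the one in the conductor-like model of acetonitrile, in most cases within 2.3 kcal/mol (so far does the span reach from its median); that margin is on the change of medium alone; with 2.3 kcal/mol of margin on 3.6 kcal/mol, eight cases of ten share the sign of the shift, while its size runs from +1.4 kcal/mol to +5.9 kcal/mol.

Worked through for this step, 12.8 kcal/mol plus 3.6 kcal/mol equals 16.4 kcal/mol; the barrier computed in the conductor-like model of acetonitrile is 16.3 kcal/mol, a distance of 0.1 kcal/mol, inside the margin; had nothing been added, 3.5 kcal/mol would lie between the two.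

How often such an estimate holds was counted on some computed cases of the class; for further cases it may hold less often.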